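Student: Looking at `O=[CH:1][O:2][CH2:5][C:4](=O)[NH2:6]>>O=[CH:1][CH2:5][OH:2].O=[C:4]=[NH:6]`, which bonds have to move in this fragmentation, and how high is the climb?

Tutor: Start with what the drawing shows. The reactant `[NH2:6][C:4](=O)[CH2:5][O:2][CH:1]=O` is an open chain. The methylene carbon C5 sits in the middle: on one side it carries the ester oxygen O2, which bears the formyl carbon C1, and on the other side it carries the amide carbon C4. The nitrogen N6 on C4 holds the hydrogen H6. The products are `O=[CH:1][CH2:5][OH:2]` and `[NH:6]=[C:4]=O`. To get there, C1-O2 breaks and C5-C1 forms, so the formyl group moves from oxygen to the neighbouring carbon. C5-C4 breaks and sets the amide part free. H6 changes hands: N6-H6 breaks and O2-H6 forms. The reacting atoms form a ring of six atoms at the saddle point.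

What would one expect from the structures alone? The forecaster pictured the methylene carbon as a carbanion-like centre that would capture the formyl carbon. It reasoned that so many bonds reorganising at once, in a chain that it thought poorly arranged for the purpose, should cost a great deal of energy. The forecaster argued that loss of the carbon-oxygen bond and departure of the amide part should push the step along, so the new carbon-carbon bond would close afterwards. The old bond of the migrating carbon was therefore expected to be more broken than the new one is made, with both contacts expected to be long.

Now the geometry. The optimised saddle point shows 1.67 Å for C5-C1 and 1.45 Å for O2-H6 and 2.16 Å for C5-C4 and 1.10 Å for N6-H6 and 1.77 Å for C1-O2 at the transition state. On the new carbon-carbon contact, the forecast of 2.10 Å for C5-C1 came out 0.43 Å too long. The forecast of 1.95 Å for C1-O2 came out 0.18 Å too long.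

How far has each bond come? A word on definitions: bond orders are Wiberg bond orders in the IAO basis and charges are IAO charges. In these terms C1-O2 has covered 66% of the way to its product bond order at the transition state, and C5-C1 has covered 65% of the way to its product bond order. As for the comparison of the two, the blind forecast that C1-O2 would be further along than C5-C1 at the transition state does not hold: at the transition state, C1-O2 and C5-C1 are about equally far along. The third heavy-atom bond belongs with them: C5-C4 has covered 69% of the way to its product bond order at the transition state, and along the path C1-O2 and C5-C4 change together. The hydrogen is another matter: N6-H6 has covered 28% of the way to its product bond order at the transition state, and O2-H6 has covered 26% of the way to its product bond order. Which motion carries the molecule across the top? The saddle point has a single imaginary frequency of 897i cm-1, and O2-H6 makes up 55% of the stretching of the several forming and breaking bonds in the imaginary mode.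

Finally the energies, with the convention stated once: unless something else is named, an energy here is an electronic energy at B3LYP-D3(BJ)/def2-SVP in the gas phase, and a barrier is counted from the minimum at the reactant end of the path. The calculation finds a 99.7 kcal/mol barrier in electronic energy above the minimum at the reactant end of the path at B3LYP-D3(BJ)/def2-SVP in the gas phase. Regarding that height, the blind forecast of 70.0 kcal/mol for the barrier in electronic energy above the minimum at the reactant end of the path at B3LYP-D3(BJ)/def2-SVP in the gas phase came out 29.7 kcal/mol too low. The step ends with a reaction energy of 29.7 kcal/mol in electronic energy between the minima at the two ends of the path at B3LYP-D3(BJ)/def2-SVP in the gas phase.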